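In the azide `C=CC[N:9]=[N+:4]=[N-:3]` the allyl group sits on N9, N4 stands in the middle of the nitrogen chain, and the terminal atom N3 carries no substituent. In the alkene `C/[CH:5]=[CH:1]\OC(F)(F)F` each reacting carbon carries one group: C1 bears the trifluoromethoxy group, attached through its oxygen, and C5 bears the methyl group. The two ends of the azide differ, and so do the two ends of the alkene, so two orientations are open to the pair. In either case N9 and N3 are the atoms that bond to carbon, and the product holds a ring of five atoms: the three nitrogens and the two former alkene carbons. C1-C5 drops to a single bond, and so does N9-N4.

One orientation is drawn in `C=CC[N:9]=[N+:4]=[N-:3].C/[CH:5]=[CH:1]\OC(F)(F)F>>C=CC[N:9]1[N:4]=[N:3][C@@H:1](OC(F)(F)F)[C@H:5]1C`: here N9-C5 and N3-C1 form, and the carbon with the trifluoromethoxy group ends up bonded to the terminal nitrogen. The other is drawn in `C=CC[N:9]=[N+:4]=[N-:3].C/[CH:5]=[CH:1]\OC(F)(F)F>>C=CC[N:9]1[N:4]=[N:3][C@H:5](C)[C@@H:1]1OC(F)(F)F`: here N9-C1 and N3-C5 form, and the same carbon ends up bonded to the nitrogen that bears the allyl group. Each path is one reaction step from the separate molecules to the ring.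

Bond orders are Wiberg bond orders in the IAO basis and charges are IAO charges, at B3LYP-D3(BJ)/def2-SVP. Three questions stand open. How high is the barrier on each path? How far has each path travelled at its transition state, and how evenly do the two new bonds develop there? And what charges do C1 and C5 carry at that point?

The setting, unless another is named: electronic energy, ωB97M-V/def2-TZVP//B3LYP-D3(BJ)/def2-SVP, the gas phase, with a barrier measured from the separated molecules. At each saddle point the reacting atoms form a ring of five atoms, and the transition state is early in both paths. These two transition states give the barriers of the two orientations. Going from the trifluoromethoxy-bearing carbon at substituted nitrogen path to the trifluoromethoxy-bearing carbon at terminal nitrogen path raises the barrier in electronic energy above the separated molecules at ωB97M-V/def2-TZVP//B3LYP-D3(BJ)/def2-SVP in the gas phase by 1.3 kcal/mol, from 20.9 kcal/mol to 22.2 kcal/mol. On these energies, the trifluoromethoxy-bearing carbon at substituted nitrogen path is favoured over the trifluoromethoxy-bearing carbon at terminal nitrogen path, of the paths computed.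

Where do the two transition states differ? The two paths are about the same in the mean share of their change in bond order that the two forming bonds have made, the charge on N9 and the charge on N3, all at the transition state. Do the two forming bonds develop evenly on each path? In the calculation, the synchronicity at the transition state of the trifluoromethoxy-bearing carbon at substituted nitrogen path, 0.88, is smaller than that at the transition state of the trifluoromethoxy-bearing carbon at terminal nitrogen path, 0.97. The charges on the two alkene carbons come next. The path on which N9-C1 and N3-C5 form shows a charge of 0.06 e on C1 at the transition state of the trifluoromethoxy-bearing carbon at substituted nitrogen path and a charge of -0.15 e on C5. The path on which N9-C5 and N3-C1 form shows a charge of 0.02 e on C1 at the transition state of the trifluoromethoxy-bearing carbon at terminal nitrogen path and a charge of -0.10 e on C5.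

Beyond the saddle points lie the two ring products, each with its own energy relative to the starting pair. For these two products, the reaction energy in electronic energy between the separate, relaxed molecules of the two sides at ωB97M-V/def2-TZVP//B3LYP-D3(BJ)/def2-SVP in the gas phase on the trifluoromethoxy-bearing carbon at terminal nitrogen path, -31.9 kcal/mol, is higher than that on the trifluoromethoxy-bearing carbon at substituted nitrogen path, -35.6 kcal/mol. One comparison of the two barriers remains: the barrier in electronic energy above the separated molecules at B3LYP-D3(BJ)/def2-SVP in the gas phase on the trifluoromethoxy-bearing carbon at terminal nitrogen path, 15.3 kcal/mol, is higher than that on the trifluoromethoxy-bearing carbon at substituted nitrogen path, 13.7 kcal/mol.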